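In the reaction `C[S@:9](=O)C1CC1.Clc1ccc([C:8](=[O:4])[O:5][OH:6])cc1>>C[S@:9](=O)(C1CC1)=[O:6].Clc1ccc([C:8]([OH:4])=[O:5])cc1`, the sulfur S9 of the sulfoxide `C[S@:9](=O)C1CC1` carries a methyl group, a cyclopropyl group and one oxygen, and it is drawn with a defined configuration. The peracid `[O:4]=[C:8]([O:5][OH:6])c1ccc(Cl)cc1` has a carbonyl carbon, C8, which bears the doubly bonded O4 and the singly bonded O5. C8 also stands on a benzene ring that has a chlorine at the para position. O5 is joined to O6, the outer oxygen of the peroxy chain, and O6 carries the hydrogen H6. The step drawn here, read from left to right, is an oxidation of a sulfoxide to a sulfone by a peracid. The barrier is computed for the neutral sulfoxide and the neutral peracid in the gas phase, so it gives no rate, and this step alone does not show how a sulfoxide compares with its sulfide. Two of the drawn bonds form in this step and two break. At the sulfur, the S9-O6 bond forms, and it is drawn as a double bond. The peroxy link O6-O5 breaks, and the O6-H6 bond breaks as well, which leaves O6 bonded to S9 alone. The hydrogen H6 is taken up by the carbonyl oxygen: the H6-O4 bond forms in the same step. At the carbon, the C8-O4 bond drops to a single bond and the O5-C8 bond rises to a double bond. In the sulfone `C[S:9](=O)(=[O:6])C1CC1`, S9 now bears two oxo oxygens, and O6 is the new one. In the carboxylic acid `[O:5]=[C:8]([OH:4])c1ccc(Cl)cc1`, C8 now bears the hydroxyl oxygen O4 and the carbonyl oxygen O5. The two barriers are taken from the separated molecules; one level serves throughout, B3LYP-D3(BJ)/def2-SVP, for geometries and harmonic frequencies too; free energies are for ideal gases at 1 atm each, 298.15 K; in this class two molecules meet at the saddle point. Zero-point energy, thermal enthalpy and entropy all change on the way up; the first two changes, and minus the temperature times the third, make the electronic barrier a free energy of activation. For this step the calculation gives 4.9 kcal/mol in electronic energy and 16.6 kcal/mol in free energy: its correction is +11.7 kcal/mol. The entropy term alone comes to +11.5 kcal/mol: at the saddle point two molecules move as one unit, and free motion has turned into vibration. +11.0 kcal/mol is the median correction over 53 of the class's steps, and +10.4 kcal/mol to +11.7 kcal/mol holds four in five of them; the step told here lies at the upper end of that range. With only the electronic barrier of a further step in hand: add 11.0 kcal/mol, keep 0.7 kcal/mol as margin; at least four of five counted steps lay inside. Here: 4.9 kcal/mol plus 11.0 kcal/mol makes 15.9 kcal/mol, against 16.6 kcal/mol computed: 0.7 kcal/mol apart, inside the margin.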